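The bonds that have to be made and broken, named by their atom labels, can be read from the reaction as drawn: `Cl[C:6]#[N+:4][O-:7].C[C:8](c1ccc(OC(F)(F)F)cc1)=[S:2]>>C[C@:8]1(c2ccc(OC(F)(F)F)cc2)[O:7][N:4]=[C:6](Cl)[S:2]1`. As drawn, from left to right, this step is a 1,3-dipolar cycloaddition of a nitrile oxide to a thiocarbonyl group. C6-S2 and O7-C8 are the two new bonds on the product side; each joins an atom of one reactant to an atom of the other. S2-C8 drops to a single bond. C6-N4, drawn triple among the reactants, is drawn double in the product. No drawn bond is lost outright, and no atom leaves its partner. The nitrile oxide `[O-:7][N+:4]#[C:6]Cl` is an unbranched chain: C6 bears a chlorine atom, N4 carries a positive formal charge and O7 a negative one. The thioketone `C[C:8](=[S:2])c1ccc(OC(F)(F)F)cc1` has S2 as its terminal atom, and C8 bears a methyl group and a benzene ring. That ring carries a trifluoromethoxy group para to C8. The product `C[C@:8]1(c2ccc(OC(F)(F)F)cc2)[O:7][N:4]=[C:6](Cl)[S:2]1` is a five-membered ring that runs from C8 through O7, N4, C6 and S2 back to C8, and none of its atoms carries a formal charge. In this ring, the chlorine atom is the one substituent on C6, and N4 has none. C8 has four different neighbours in the product, namely O7, S2, the methyl carbon and the benzene ring, and it is drawn as a stereocentre of one defined configuration. The geometries come from B3LYP-D3(BJ)/def2-SVP and stay the same at both levels; by reaction energy is meant the difference between the separate, relaxed molecules of the two sides; electronic energies in the gas phase are used throughout. For this step the calculation gives a reaction energy of -44.8 kcal/mol at B3LYP-D3(BJ)/def2-SVP and of -54.7 kcal/mol at ωB97M-V/def2-TZVP; that is a shift of -9.9 kcal/mol. Within the class, over 71 counted steps, the shift has a median of -7.5 kcal/mol, eight of ten from -9.4 kcal/mol to -6.5 kcal/mol; among those counted, this step lies under that span. With a further step of this class in hand, its reaction energy at B3LYP-D3(BJ)/def2-SVP less 7.5 kcal/mol stands for the one at ωB97M-V/def2-TZVP; the margin is 1.9 kcal/mol, as far as that span reaches from the median; it is the shift's spread that the margin measures: how near either level comes to the true value is another matter. For this step the rule yields -44.8 kcal/mol less 7.5 kcal/mol, that is -52.3 kcal/mol; the value computed at ωB97M-V/def2-TZVP is -54.7 kcal/mol, a gap of 2.4 kcal/mol, outside the margin.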